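Which groups sit at the reacting atoms? The reaction as drawn is `[C-:2]#[O+:8].C=[C:6](O)[NH2:1]>>C=[C:6](O)[C:2](=[O:8])[NH2:1]`. In the enol `C=[C:6]([NH2:1])O`, C6 carries three things: a double bond to a methylene end, a hydroxyl group and the amino nitrogen N1, which bears two hydrogens. In carbon monoxide, `[C-:2]#[O+:8]`, C2 has O8 as its sole neighbour, and the drawing puts a formal negative charge on C2 and a formal positive charge on O8.

A class here gathers steps in which the same bonds change; in this step a carbon-carbon bond forms, a carbon-nitrogen bond forms, a carbon-nitrogen bond breaks and a carbon-oxygen triple bond becomes a double bond; its fellow members are steps that start from two molecules, from a public data set, recomputed here. For the class it counts which bonds change and which of them share an atom, nothing else in the molecules; no member has more than 10 non-hydrogen atoms.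

Which bonds change, and between which atoms? N1 is the atom that changes partner: C6-N1 breaks and C2-N1 forms. C2 also binds the carbon that N1 leaves, and that new bond is C2-C6. All three of these bonds lie among the same three atoms, C2, C6 and N1.

What is new in the product? `C=[C:6](O)[C:2]([NH2:1])=[O:8]` is a single molecule built from the two reactants. It holds an amide group, with C2 bearing O8 and N1, and that group sits on C6 where the amino nitrogen stood. The formal charges of carbon monoxide have no counterpart in it.

Both barriers are electronic energies in the gas phase, counted from the separated molecules, on geometries from B3LYP-D3(BJ)/def2-SVP.

This step's barrier is 75.7 kcal/mol at M06-2X/def2-TZVP and 76.1 kcal/mol at ωB97M-V/def2-TZVP: it moves by +0.4 kcal/mol. The class's own record, 68 steps computed alike: a median move of +0.5 kcal/mol, eight of ten from -0.4 kcal/mol to +1.3 kcal/mol: this step lies inside that span.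

The class's median move is small, +0.5 kcal/mol, so it is the allowance that counts; what carries over to a next step computed alike is the barrier at M06-2X/def2-TZVP plus the class's median, with an allowance of 0.9 kcal/mol, as an estimate of the barrier at ωB97M-V/def2-TZVP: the sum lay that near in eight of ten or more of the steps counted. Taken as it is, this step's barrier at M06-2X/def2-TZVP misses the one at ωB97M-V/def2-TZVP by 0.4 kcal/mol; the class's median added gives a sum of 76.2 kcal/mol, 0.1 kcal/mol away: within the allowance. This step is itself among the 68 steps counted.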